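Look at the chain of `[H]/N=[CH:9]\[CH2:6][CH2:4][CH:1]=O` with me. C9 is the imine carbon, doubly bonded to a nitrogen that carries one hydrogen. C1 is the aldehyde carbon, doubly bonded to oxygen. Between them lie two methylene groups, C6 next to C9 and C4 next to C1. Now look at the two products, `[CH2:4]=[CH2:6]` and `[H]/N=[CH:9]\[CH:1]=O`. What has happened? The two methylene carbons have left as ethene, and the two end carbons are now joined to each other.

You can read the bookkeeping straight off the drawings. C4-C1 breaks. C6-C9 breaks. C1-C9 forms. C4-C6 rises to a double bond. Which atoms take part at the saddle point? C1, C4, C6 and C9, and there the reacting atoms form a ring of four atoms.

So two carbon-carbon single bonds are given up within one step. How high is the barrier for that? And how far does the number you quote depend on the level at which you evaluate it? Before any energy, you need the convention: the level is B3LYP-D3(BJ)/def2-SVP in the gas phase and the energies are given in electronic energy, unless something else is named; a barrier is counted from the minimum at the reactant end of the path.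

The saddle point and the minima on both sides of it were optimised at that level, and every other level named below is a single point on those structures. For the climb itself the calculation finds an 83.2 kcal/mol barrier in electronic energy above the minimum at the reactant end of the path at B3LYP-D3(BJ)/def2-SVP in the gas phase. Where does the path end? The products' side of the path lies at a 28.0 kcal/mol reaction energy in electronic energy between the minima at the two ends of the path at B3LYP-D3(BJ)/def2-SVP in the gas phase.

Now turn to the second level on the same structures. You then get an 83.6 kcal/mol barrier in electronic energy above the minimum at the reactant end of the path at B3LYP/def2-SVP//B3LYP-D3(BJ)/def2-SVP in the gas phase. The reaction energy comes out as a 26.9 kcal/mol reaction energy in electronic energy between the minima at the two ends of the path at B3LYP/def2-SVP//B3LYP-D3(BJ)/def2-SVP in the gas phase. How do the two barriers you have so far stand to each other? Well, at B3LYP-D3(BJ)/def2-SVP, in electronic energy, the D3(BJ) dispersion term moves the barrier, counted from the minimum at the reactant end of the path, by 0.4 kcal/mol, which counts as about the same.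

Next comes the remaining level. Here the step has an 84.1 kcal/mol barrier in electronic energy above the minimum at the reactant end of the path at ωB97M-V/def2-TZVP//B3LYP-D3(BJ)/def2-SVP in the gas phase, and for the two ends of the path you find a 27.9 kcal/mol reaction energy in electronic energy between the minima at the two ends of the path at ωB97M-V/def2-TZVP//B3LYP-D3(BJ)/def2-SVP in the gas phase. What is the shift of the barrier? Set against B3LYP-D3(BJ)/def2-SVP, ωB97M-V/def2-TZVP//B3LYP-D3(BJ)/def2-SVP moves the barrier, counted from the minimum at the reactant end of the path, by 0.9 kcal/mol, which counts as about the same, both in electronic energy in the gas phase.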